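`COc1ccc([C:7]2=[CH:3][C@@H:4](C)[C:9](=[O:6])[CH2:2]2)cc1`

A para-methoxyphenyl group sits on C7 and a methyl group on C4 in the cyclic ketone of this reaction: `COc1ccc([C:7]2=[CH:3][C@@H:4](C)[C:9](=[O:6])[CH2:2]2)cc1>>COc1ccc([C:7](/[CH:3]=[CH:4]\C)=[CH2:2])cc1.[C-:9]#[O+:6]`. The step drawn here, read from left to right, is a cheletropic loss of carbon monoxide from a cyclic ketone to a diene. The reactant `COc1ccc([C:7]2=[CH:3][C@@H:4](C)[C:9](=[O:6])[CH2:2]2)cc1` is built on a five-membered carbon ring of C7, C3, C4, C9 and C2. C9 is the carbonyl carbon, double-bonded to O6, and it has two ring neighbours, C4 on one side and C2 on the other. C4 is a stereocentre that carries the methyl group and one hydrogen. C2 is a methylene group bonded to C9 and to C7. C3 carries one hydrogen and is joined to C7 by the ring's carbon-carbon double bond, and C7 also bears the aryl group. C4 and C2 each stand between the carbonyl carbon and that double bond. Two bonds break, C4-C9 and C2-C9, and both are ring bonds to the carbonyl carbon. C9 and O6 leave the ring as one unit, `[C-:9]#[O+:6]`. In that molecule C9-O6 rises to a triple bond, and the structure carries a formal negative charge on C9 and a formal positive charge on O6. The carbon framework left behind is the open-chain diene `[CH2:2]=[C:7](/[CH:3]=[CH:4]\C)c1ccc(OC)cc1`: C4-C3 rises to a double bond, C7-C2 rises to a double bond, and C3-C7 drops to a single bond. C2 is a terminal methylene end, C7 keeps the aryl group, and C4, no longer a stereocentre, is an alkene carbon bearing the methyl group and one hydrogen. The new double bond at C3 and C4 is drawn cis, with the methyl group and C7 on the same side. Geometries from B3LYP-D3(BJ)/def2-SVP; on them electronic energies in the gas phase, barriers from the reactant at its lowest located minimum. At B3LYP-D3(BJ)/def2-SVP this step's barrier is 58.1 kcal/mol, at B3LYP-D3(BJ)/def2-TZVP 54.1 kcal/mol: a move by -4.0 kcal/mol. The class's own record, 378 steps computed alike: a median move of -3.5 kcal/mol, eight of ten from -4.0 kcal/mol to -2.7 kcal/mol: this step lies at the lower edge of that span. In eight of ten or more of these steps the class's median, added to the barrier at B3LYP-D3(BJ)/def2-SVP, gave the barrier at B3LYP-D3(BJ)/def2-TZVP to within 0.8 kcal/mol: on a next step of the class computed alike allow for that much. For this step the sum is 54.6 kcal/mol and the barrier at B3LYP-D3(BJ)/def2-TZVP 54.1 kcal/mol: 0.5 kcal/mol apart, within the allowance.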